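`Cl[C:6]([CH:9]=[CH2:8])=[CH2:7].Fc1cccc(C[CH:4]=[O:5])c1`

What happens to the barrier of this ring closure when the chlorine on C6 gives way to fluorine? I start from the drawing, the chloro case: `Cl[C:6]([CH:9]=[CH2:8])=[CH2:7].Fc1cccc(C[CH:4]=[O:5])c1>>Fc1cccc(C[C@@H:4]2[CH2:8][CH:9]=[C:6](Cl)[CH2:7][O:5]2)c1`. The fluoro case uses `C=CC(=C)F` as its diene, with the same aldehyde partner.

I read off the bonds. C8-C4 forms. C7-O5 forms. C4, C8, C9, C6, C7 and O5 close a ring of six atoms. C9-C6 rises to a double bond. C8-C9, C6-C7 and C4-O5 each drop to a single bond.

Now the halogen. It sits on C6, and C6 gains no new partner. C6 is bonded directly to C7, which is one end of a forming bond. So the change stands next to a reacting atom. C8 lies two bonds away from C6, across C9.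

That gives me my questions. How high is each barrier? What happens at C7-O5, right beside the halogen-bearing carbon? What happens at C8-C4, two bonds off? Where does each step end?

Barriers come in here, and unless something else is named, barriers are counted from the separated molecules and given in electronic energy, in the gas phase, at ωB97M-V/def2-TZVP//B3LYP-D3(BJ)/def2-SVP. In the calculation, going from the chloro member to the fluoro member raises the barrier in electronic energy above the separated molecules at ωB97M-V/def2-TZVP//B3LYP-D3(BJ)/def2-SVP in the gas phase by 1.8 kcal/mol, from 26.4 kcal/mol to 28.2 kcal/mol.

Next, the two transition states. In each, the reacting atoms form a ring of six atoms, and the shape is exo. I will talk about bond orders now, and the bond orders are of Wiberg's kind, in the IAO basis, at B3LYP-D3(BJ)/def2-SVP. I take C7-O5 and the overall progress of the bonds at once. The two members are about the same in the C7-O5 distance, the mean share of their change in bond order that the two forming bonds have made and the synchronicity, all at the transition state. On position along the path, the transition state is central in both members.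

I move on to C8-C4. The chloro saddle point shows C8-C4 at 2.06 Å at the transition state of the chloro member. The fluoro saddle point shows C8-C4 at 2.03 Å at the transition state of the fluoro member.

Now the end of the step. Each product holds its halogen on C6, in the new ring, with C9-C6 as the ring's double bond. For the computed ends of the two paths, the reaction energy in electronic energy between the separate, relaxed molecules of the two sides at ωB97M-V/def2-TZVP//B3LYP-D3(BJ)/def2-SVP in the gas phase for the chloro member, -29.0 kcal/mol, is lower than that for the fluoro member, -27.0 kcal/mol.

I have one further pair of barriers to look at, for the same two structures. The barrier in electronic energy above the separated molecules at B3LYP-D3(BJ)/def2-SVP in the gas phase for the fluoro member, 21.7 kcal/mol, is higher than that for the chloro member, 20.2 kcal/mol.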